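`COC(=O)Oc1ccc(-[n:1]2[n:2][n:7][c:3](C)[n:4]2)cc1`

I read this one the way I read any scheme, from the drawing. The five-membered ring is a tetrazole, with four nitrogens and one carbon. Going round it, the atoms run N1, N2, N7, C3, N4 and back to N1. N1 carries a benzene ring, and that benzene ring has a methyl carbonate group at the position opposite N1. C3 carries a methyl group. N2, N7 and N4 carry no substituent.

The reaction as drawn is `COC(=O)Oc1ccc(-[n:1]2[n:2][n:7][c:3](C)[n:4]2)cc1>>COC(=O)Oc1ccc([N-:1][N+:4]#[C:3]C)cc1.[N:2]#[N:7]`.

As drawn, from left to right, this step is a loss of dinitrogen from a 2,5-disubstituted tetrazole to a nitrile imine.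

Two ring bonds must break, C3-N7 and N1-N2. N2 and N7 leave as dinitrogen. N1, N4 and C3 stay bonded in a row on the benzene ring, with a formal negative charge on N1 and a formal positive charge on N4.

How high is the barrier to this? When someone quotes that barrier, where does the count start, and at which level of theory? And where does the step end up in energy?

For the numbers, the level is ωB97M-V/def2-TZVP//B3LYP-D3(BJ)/def2-SVP in the gas phase and the energies are given in electronic energy, unless something else is named; a barrier is counted from the reactant at its lowest located minimum. For this ring opening, the calculation gives a barrier in electronic energy above the reactant at its lowest located minimum at ωB97M-V/def2-TZVP//B3LYP-D3(BJ)/def2-SVP in the gas phase that comes to 46.8 kcal/mol.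

One molecule stands on the left of the arrow, so the count starts from that molecule alone, with no partner to consider. A second starting point is the end of the path itself. From there the climb comes out as a barrier in electronic energy above the minimum at the reactant end of the path at ωB97M-V/def2-TZVP//B3LYP-D3(BJ)/def2-SVP in the gas phase that comes to 46.8 kcal/mol.

Now the level of theory. The geometries stay put, and only the method used for the energy changes. With the saddle point and the minima on both sides kept as optimised at B3LYP-D3(BJ)/def2-SVP, the barrier in electronic energy above the reactant at its lowest located minimum in the gas phase comes to 39.1 kcal/mol at B3LYP-D3(BJ)/def2-SVP, 47.5 kcal/mol at PBE0-D3(BJ)/def2-SVP, 46.2 kcal/mol at ωB97X-D/6-311+G(d,p) and 46.8 kcal/mol at ωB97M-V/def2-TZVP.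

Take the level of the geometry as the reference. Then going from B3LYP-D3(BJ)/def2-SVP to PBE0-D3(BJ)/def2-SVP//B3LYP-D3(BJ)/def2-SVP, in electronic energy in the gas phase, raises the barrier, counted from the reactant at its lowest located minimum, by 8.4 kcal/mol. Likewise, going from B3LYP-D3(BJ)/def2-SVP to ωB97X-D/6-311+G(d,p)//B3LYP-D3(BJ)/def2-SVP, in electronic energy in the gas phase, raises the barrier, counted from the reactant at its lowest located minimum, by 7.1 kcal/mol.

Last comes where the step leads. The step has an 18.4 kcal/mol reaction energy in electronic energy between the minima at the two ends of the path at B3LYP-D3(BJ)/def2-SVP in the gas phase. The same step shows a 20.3 kcal/mol reaction energy in electronic energy between the minima at the two ends of the path at ωB97M-V/def2-TZVP//B3LYP-D3(BJ)/def2-SVP in the gas phase.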